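Begin with what the drawing settles: in `C[C:2](=O)[N:6](C)/[C:9](C)=[N:7]/C1CC1>>C[C:2](=O)[N:7](C1CC1)/[C:9](C)=[N:6]/C`, the acetyl carbon C2 sits on N6, which also carries a methyl group. N6 is bonded to C9, which bears a methyl group of its own and a double bond to N7, the nitrogen that carries the cyclopropyl ring.

The step drawn here, read from left to right, is a 1,3-shift of an acyl group between the two nitrogens of an amidine.

As drawn, C2-N7 forms and C2-N6 breaks. N6-C9 rises to a double bond, and C9-N7 drops to a single bond. The drawing leaves two things open. How high is the saddle point between these two ends? And when someone quotes the barrier of this step, which quantity do they mean?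

A sceptic asks for the terms before the figure: barriers are counted from the reactant at its lowest located minimum; unless something else is named they are given in electronic energy, in the gas phase, at ωB97M-V/def2-TZVP//B3LYP-D3(BJ)/def2-SVP. On those terms the saddle point stands at a 30.9 kcal/mol barrier in electronic energy above the reactant at its lowest located minimum at ωB97M-V/def2-TZVP//B3LYP-D3(BJ)/def2-SVP in the gas phase.

What becomes of that figure once zero-point energy enters? The step then shows a 29.2 kcal/mol barrier in electronic energy with zero-point energy above the reactant at its lowest located minimum at ωB97M-V/def2-TZVP//B3LYP-D3(BJ)/def2-SVP in the gas phase. Seen as a shift, going from electronic energy to electronic energy with zero-point energy at B3LYP-D3(BJ)/def2-SVP in the gas phase lowers the barrier, counted from the reactant at its lowest located minimum, by 1.7 kcal/mol.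

Enthalpy is the next kind to question. Here the step has a 29.2 kcal/mol barrier in enthalpy above the reactant at its lowest located minimum at ωB97M-V/def2-TZVP//B3LYP-D3(BJ)/def2-SVP in the gas phase.

What does the harmonic treatment of the vibrations give? The answer is a 29.1 kcal/mol barrier in free energy (harmonic, 1 atm) above the reactant at its lowest located minimum at ωB97M-V/def2-TZVP//B3LYP-D3(BJ)/def2-SVP in the gas phase. Seen as a shift, going from electronic energy to free energy (harmonic, 1 atm) at B3LYP-D3(BJ)/def2-SVP in the gas phase lowers the barrier, counted from the reactant at its lowest located minimum, by 1.8 kcal/mol.

Does the handling of the low modes matter for this molecule? The treatment after Grimme brings a 29.1 kcal/mol barrier in free energy (low modes after Grimme, 1 atm) above the reactant at its lowest located minimum at ωB97M-V/def2-TZVP//B3LYP-D3(BJ)/def2-SVP in the gas phase.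

One choice remains. For a dissolved species, the standard state is the reference concentration at which its free energy is counted. What does that reference do here? The harmonic treatment now brings a 29.1 kcal/mol barrier in free energy (harmonic, 1 M) above the reactant at its lowest located minimum at ωB97M-V/def2-TZVP//B3LYP-D3(BJ)/def2-SVP in the gas phase. The treatment after Grimme brings a 29.1 kcal/mol barrier in free energy (low modes after Grimme, 1 M) above the reactant at its lowest located minimum at ωB97M-V/def2-TZVP//B3LYP-D3(BJ)/def2-SVP in the gas phase.

Where does the step lead, once the saddle point is passed? The path ends at the isomer with the acetyl group on N7, and the methyl-bearing N6 is now the doubly bonded nitrogen. The path has a reaction energy of 2.2 kcal/mol in electronic energy between the minima at the two ends of the path at ωB97M-V/def2-TZVP//B3LYP-D3(BJ)/def2-SVP in the gas phase. The geometry method shows a reaction energy of 3.4 kcal/mol in electronic energy between the minima at the two ends of the path at B3LYP-D3(BJ)/def2-SVP in the gas phase.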